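`N#Cc1cccc([C:1]2=[C:3](C(F)(F)F)[C@H:8]3CC[C@@H:4]2[C:9]3=[O:5])c1`

On this bridged ketone the double bond C1-C3 carries the substituents. C1 bears a benzene ring with a cyano group on it, and C3 bears the trifluoromethyl group. Beside them stand the two bridgehead carbons, C4 next to C1 and C8 next to C3. Each bridgehead is bonded to the carbonyl carbon C9, which carries O5 and forms a one-atom bridge. The remaining bridge is a two-carbon chain with no group on it.

The step as drawn is `N#Cc1cccc([C:1]2=[C:3](C(F)(F)F)[C@H:8]3CC[C@@H:4]2[C:9]3=[O:5])c1>>N#Cc1cccc([C:1]2=[CH:4]CC[CH:8]=[C:3]2C(F)(F)F)c1.[C-:9]#[O+:5]`. Reading across the arrow, C8-C9 and C4-C9 break, and C9 leaves with O5 as carbon monoxide. C8-C3 rises to a double bond, C1-C4 rises to a double bond, C9-O5 rises to a triple bond, and C3-C1 drops to a single bond. As drawn, from left to right, this step is a cheletropic loss of carbon monoxide from a cyclic ketone to a diene.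

The saddle point and the minima on both sides were optimised at B3LYP-D3(BJ)/def2-SVP, and every other level here is a single point on those structures. A chemist who meets a barrier in a paper has two plain questions. What does each change of level do to the barrier? And how high is the barrier at each level?

Energies are given in electronic energy at B3LYP-D3(BJ)/def2-SVP in the gas phase, unless something else is named, and a barrier is counted from the reactant at its lowest located minimum.

For the first single point, going from B3LYP-D3(BJ)/def2-SVP to B3LYP/6-31G(d)//B3LYP-D3(BJ)/def2-SVP, in electronic energy in the gas phase, moves the barrier, counted from the reactant at its lowest located minimum, by 0.0 kcal/mol, which counts as about the same. A second functional comes next, with two basis sets. With the first of them, going from B3LYP-D3(BJ)/def2-SVP to M06-2X/6-311+G(d,p)//B3LYP-D3(BJ)/def2-SVP, in electronic energy in the gas phase, moves the barrier, counted from the reactant at its lowest located minimum, by 0.1 kcal/mol, which counts as about the same. With the second, going from B3LYP-D3(BJ)/def2-SVP to M06-2X/6-31G(d)//B3LYP-D3(BJ)/def2-SVP, in electronic energy in the gas phase, raises the barrier, counted from the reactant at its lowest located minimum, by 1.3 kcal/mol. A third functional closes the round, again with two basis sets. Here the first basis set gives this result: going from B3LYP-D3(BJ)/def2-SVP to ωB97X-D/6-311+G(d,p)//B3LYP-D3(BJ)/def2-SVP, in electronic energy in the gas phase, raises the barrier, counted from the reactant at its lowest located minimum, by 5.0 kcal/mol. With the second, going from B3LYP-D3(BJ)/def2-SVP to ωB97X-D/def2-TZVP//B3LYP-D3(BJ)/def2-SVP, in electronic energy in the gas phase, raises the barrier, counted from the reactant at its lowest located minimum, by 5.0 kcal/mol.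

Now the barriers themselves, in the same order of levels. Keeping the structures of the saddle point and of the minima on both sides as B3LYP-D3(BJ)/def2-SVP gave them, the barrier in electronic energy above the reactant at its lowest located minimum in the gas phase is 35.0 kcal/mol at B3LYP-D3(BJ)/def2-SVP, 34.9 kcal/mol at B3LYP/6-31G(d), 34.8 kcal/mol at M06-2X/6-311+G(d,p), 36.2 kcal/mol at M06-2X/6-31G(d), 40.0 kcal/mol at ωB97X-D/6-311+G(d,p) and 39.9 kcal/mol at ωB97X-D/def2-TZVP.

What separates the two sides of the arrow, the ketone on one side and the diene with carbon monoxide on the other? The calculation starts from a reaction energy in electronic energy between the separate, relaxed molecules of the two sides at B3LYP-D3(BJ)/def2-SVP in the gas phase that comes to 11.9 kcal/mol. Next comes a reaction energy in electronic energy between the separate, relaxed molecules of the two sides at B3LYP/6-31G(d)//B3LYP-D3(BJ)/def2-SVP in the gas phase that comes to 7.8 kcal/mol. The second functional brings a reaction energy in electronic energy between the separate, relaxed molecules of the two sides at M06-2X/6-311+G(d,p)//B3LYP-D3(BJ)/def2-SVP in the gas phase that comes to 6.2 kcal/mol, and then a reaction energy in electronic energy between the separate, relaxed molecules of the two sides at M06-2X/6-31G(d)//B3LYP-D3(BJ)/def2-SVP in the gas phase that comes to 10.1 kcal/mol. The third functional brings a reaction energy in electronic energy between the separate, relaxed molecules of the two sides at ωB97X-D/6-311+G(d,p)//B3LYP-D3(BJ)/def2-SVP in the gas phase that comes to 11.0 kcal/mol, and then a reaction energy in electronic energy between the separate, relaxed molecules of the two sides at ωB97X-D/def2-TZVP//B3LYP-D3(BJ)/def2-SVP in the gas phase that comes to 10.2 kcal/mol.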